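Draw the acetyl compound and its ring-opened product: `CC(=O)[C:5]1=[CH:7][CH:4]=[CH:8][CH2:2][S:9]1>>CC(=O)[C:5](/[CH:7]=[CH:4]\[CH:8]=[CH2:2])=[S:9]`. Six atoms make up the ring, and S9 is one of them. The bond that has to break is S9-C2. Neither end of it carries a group: S9 has two ring neighbours and C2 is a plain methylene. The acetyl group sits on C5, the ring carbon directly bonded to S9. The partner compound, `COC(=O)[C:5]1=[CH:7][CH:4]=[CH:8][CH2:2][S:9]1`, carries a methoxycarbonyl group on that carbon, and nothing else differs. Reading across the drawing, S9-C5 rises to a double bond, so C5 ends as the thiocarbonyl carbon carrying the group. C2-C8 and C4-C7 each rise to a double bond, while C8-C4 and C7-C5 drop to single bonds.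

From these structures one would expect both groups to help the forming carbon-sulfur double bond through conjugation. The forecaster reasoned that the alkoxy oxygen of the ester would give electrons back into its carbonyl, and that the acetyl group would be the stronger acceptor. The forecaster concluded that the acetyl member would have the marginally lower barrier, and that the two barriers would still be about the same.

Unless something else is named, barriers are counted from the reactant at its lowest located minimum and given in electronic energy, in the gas phase, at ωB97M-V/def2-TZVP//B3LYP-D3(BJ)/def2-SVP. The blind forecast that the two barriers would come out about the same does not hold: the barrier in electronic energy above the reactant at its lowest located minimum at ωB97M-V/def2-TZVP//B3LYP-D3(BJ)/def2-SVP in the gas phase for the acetyl member, 32.7 kcal/mol, is lower than that for the methoxycarbonyl member, 35.8 kcal/mol. Now for the size of the difference: the blind forecast of 0.6 kcal/mol for the gap between the two barriers in electronic energy above the reactant at its lowest located minimum at ωB97M-V/def2-TZVP//B3LYP-D3(BJ)/def2-SVP in the gas phase came out 2.5 kcal/mol too small. Going over to the acetyl group on C5, the barrier in electronic energy above the reactant at its lowest located minimum at ωB97M-V/def2-TZVP//B3LYP-D3(BJ)/def2-SVP in the gas phase of the acetyl member lies 3.1 kcal/mol below that of the methoxycarbonyl member.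

Now to the two transition states. Bond orders are Wiberg bond orders in the IAO basis, at B3LYP-D3(BJ)/def2-SVP. The group stands on C5, and the bond to ask about is S9-C2, the one being broken. The share of its change in bond order that S9-C2 has made at the transition state of the methoxycarbonyl member, 77%, and that at the transition state of the acetyl member, 75%, are about the same. Along the reaction path, the transition state is late in both members.

How does the step end? The reaction energy in electronic energy between the reactant and the product, each at its lowest located minimum at ωB97M-V/def2-TZVP//B3LYP-D3(BJ)/def2-SVP in the gas phase for the acetyl member, 22.6 kcal/mol, is lower than that for the methoxycarbonyl member, 25.3 kcal/mol.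

One last comparison stays with the method that produced the geometries. The barrier in electronic energy above the reactant at its lowest located minimum at B3LYP-D3(BJ)/def2-SVP in the gas phase for the methoxycarbonyl member, 28.5 kcal/mol, is higher than that for the acetyl member, 25.5 kcal/mol.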